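Start with what the drawing shows. In `c1coc(/[CH:9]=[CH:3]/[CH:8]=[CH2:5])c1.FC(F)[CH:7]=[O:2]>>FC(F)[C@@H:7]1[CH2:5][CH:8]=[CH:3][C@H:9](c2ccco2)[O:2]1` the diene `[CH2:5]=[CH:8]/[CH:3]=[CH:9]/c1ccco1` ends in a bare methylene carbon, C5, at one terminus and in C9, bearing a 2-furyl group, at the other. The aldehyde `[O:2]=[CH:7]C(F)F` has its carbonyl carbon C7 bonded to a difluoromethyl group. The second member is `C1CC1/[CH:9]=[CH:3]/[CH:8]=[CH2:5].FC(F)[CH:7]=[O:2]>>FC(F)[C@H:7]1[CH2:5][CH:8]=[CH:3][C@@H:9](C2CC2)[O:2]1`, with the diene `[CH2:5]=[CH:8]/[CH:3]=[CH:9]/C1CC1` and the same aldehyde. Here a cyclopropyl group stands on C9.

C5-C7 forms and C9-O2 forms. The one change therefore sits directly on an atom that gains a bond. What could a group in that position do to the reaction?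

From the structures alone, the forecaster reasoned that the difluoromethyl group would leave the carbonyl electron-poor. It reasoned that C9-O2 would be the bond that matters for the barrier. The forecaster mistook the oxygen for an electrophilic atom, though it is the nucleophilic end of the carbonyl, and expected it to prefer a carbon able to carry partial positive charge. The 2-furyl ring was thought to pass density from its oxygen into the diene and to steady positive character at C9. The forecaster judged that the bent bonds of the cyclopropyl ring would also donate, but it expected a weaker effect than from the furan. The forecaster concluded that the 2-furyl member would have the lower barrier, and it guessed a size for the gap.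

The setting, unless another is named: electronic energy, ωB97M-V/def2-TZVP//B3LYP-D3(BJ)/def2-SVP, the gas phase, with a barrier measured from the separated molecules. The blind forecast that the 2-furyl member would have the lower barrier does not hold: the barrier in electronic energy above the separated molecules at ωB97M-V/def2-TZVP//B3LYP-D3(BJ)/def2-SVP in the gas phase for the cyclopropyl member, 14.9 kcal/mol, is lower than that for the 2-furyl member, 16.9 kcal/mol. As for the size of the gap, the blind forecast of 2.0 kcal/mol for the gap by which the 2-furyl member would lie below the other, both barriers taken in electronic energy above the separated molecules at ωB97M-V/def2-TZVP//B3LYP-D3(BJ)/def2-SVP in the gas phase, came out 4.0 kcal/mol too large. Set member against member, the barrier in electronic energy above the separated molecules at ωB97M-V/def2-TZVP//B3LYP-D3(BJ)/def2-SVP in the gas phase of the cyclopropyl member lies 2.0 kcal/mol below that of the 2-furyl member.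

What must be known next is what each transition state looks like. Bond orders are Wiberg bond orders in the IAO basis and charges are IAO charges, at B3LYP-D3(BJ)/def2-SVP. How far has each member travelled along its path? The transition state is early in both members.

Which forming bond has come further, the one at the substituted carbon or the one at the methylene end? C5-C7 is further along than C9-O2 at the transition state of the 2-furyl member, and C5-C7 is further along than C9-O2 at the transition state of the cyclopropyl member.

What of the atom that carries the group? The charge on C9 at the transition state of the cyclopropyl member, 0.01 e, is more positive than that at the transition state of the 2-furyl member, -0.04 e.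

How evenly do the two new bonds develop? The synchronicity at the transition state of the cyclopropyl member, 0.65, is larger than that at the transition state of the 2-furyl member, 0.59.

The remaining atoms and the mean progress still need checking. The two members are about the same in the mean share of their change in bond order that the two forming bonds have made, the charge on C5, the charge on C7 and the charge on O2, all at the transition state.

Where does the step end? The reaction energy in electronic energy between the separate, relaxed molecules of the two sides at ωB97M-V/def2-TZVP//B3LYP-D3(BJ)/def2-SVP in the gas phase for the 2-furyl member, -28.9 kcal/mol, is higher than that for the cyclopropyl member, -34.3 kcal/mol.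

One question remains: how high do the two barriers stand at the level of the geometries? The barrier in electronic energy above the separated molecules at B3LYP-D3(BJ)/def2-SVP in the gas phase for the 2-furyl member, 11.2 kcal/mol, is higher than that for the cyclopropyl member, 9.3 kcal/mol.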